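`[CH2:3]=[N+:8]=[N-:1].COC[C:4](C)=[CH2:7]>>COC[C@:4]1(C)[CH2:3][N:8]=[N:1][CH2:7]1`

`[CH2:3]=[N+:8]=[N-:1].C[C:4]([N+](=O)[O-])=[CH2:7]>>C[C@@:4]1([N+](=O)[O-])[CH2:3][N:8]=[N:1][CH2:7]1`

Each of the two reactions drawn here, read from left to right, is a 1,3-dipolar cycloaddition of a diazo compound to an alkene.

The single change between the two structures lies on C4 of the alkene: the methoxymethyl member carries a methoxymethyl group there, and the nitro member carries a nitro group. The group stands directly on an atom that gains a bond. In the nitro member the atom attached to C4 is the group's nitrogen; in the methoxymethyl member it is a methylene carbon. The rest of the drawing is common to both members. The partner in each is diazomethane, with carbon C3, central nitrogen N8 and terminal nitrogen N1. C4 also bears a methyl group, and C7 is the unsubstituted methylene end of the alkene. In both members C3-C4 forms and N1-C7 forms. C3-N8 drops to a single bond, C4-C7 drops to a single bond, and no bond is drawn as breaking. Each product is a five-membered ring of C3, C4, C7, N1 and N8, with a double bond between N8 and N1, and C4 there holds the methyl group and the varied group.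

Both kinds of energy rest on the geometries computed at B3LYP-D3(BJ)/def2-SVP, and the harmonic frequencies are computed there too; a barrier means, for both members, the height above the separated molecules; no lower barrier is named where the two lie within 1.0 kcal/mol; the numbers compared are barriers at B3LYP-D3(BJ)/def2-SVP in the gas phase; zero-point-corrected means that the zero-point energy of the harmonic vibrations is added to the electronic energy. In electronic energy, the methoxymethyl member has a barrier of 15.1 kcal/mol and the nitro member one of 9.6 kcal/mol: the nitro member has the lower barrier, by 5.5 kcal/mol. In the zero-point-corrected energy one finds a barrier of 17.0 kcal/mol for the methoxymethyl member and of 11.7 kcal/mol for the nitro member: the two lie 5.3 kcal/mol apart, and the nitro member has the lower barrier. From electronic energy to the zero-point-corrected energy the methoxymethyl member's barrier moves by +1.9 kcal/mol and the nitro member's by +2.1 kcal/mol; the gap, the nitro member's barrier less the methoxymethyl member's, goes from -5.5 kcal/mol to -5.3 kcal/mol: a move of 0.2 kcal/mol. For the 122 pairs counted in this class, which 139 reactions make up, the sizes of the moves have these medians: 1.9 kcal/mol for a barrier, 0.2 kcal/mol for a gap; for eight of ten gaps the move is 0.3 kcal/mol or less; where the gap is called in electronic energy, in 102 pairs, the order holds in the zero-point-corrected energy in 102, turns in none and is too close to call in none; this pair is one of those counted. When a further pair of the class is taken up, carry the gap over from electronic energy to the zero-point-corrected energy unchanged and allow 0.3 kcal/mol, which covers eight cases of ten; a barrier by itself moves by 1.9 kcal/mol in the median, at least twice as far as a gap (0.2 kcal/mol); how true the harmonic treatment is lies outside these numbers. The gap of this pair moves by 0.2 kcal/mol, which lies within the 0.3 kcal/mol that covers eight cases of ten; the pair's order holds: the nitro member has the lower barrier in electronic energy and in the zero-point-corrected energy.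

How often such an estimate holds was counted on some computed cases of the class; for further cases it may hold less often.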